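`COC(=O)[C:2]#[N+:5][S-:9].COC[C:8]#[N:7]`

A methyl ester group sits on C2 of `COC(=O)[C:2]#[N+:5][S-:9]`; C2 is triply bonded to N5, and N5 carries the terminal sulfur S9, with a formal positive charge on N5 and a formal negative charge on S9. In `COC[C:8]#[N:7]`, a methoxymethyl group sits on C8, and C8 is triply bonded to the terminal nitrogen N7. The reaction as drawn is `COC(=O)[C:2]#[N+:5][S-:9].COC[C:8]#[N:7]>>COC[c:8]1[s:9][n:5][c:2](C(=O)OC)[n:7]1`. As drawn, from left to right, this step is a 1,3-dipolar cycloaddition of a nitrile sulfide to a cyano group. Two bonds must form, C2-N7 and S9-C8. The two ends of the first molecule, C2 and S9, each take one atom of the cyano group of the second, so a five-membered ring closes. N5 keeps S9 as its neighbour, the ester group stands on C2 between N5 and N7, and the methoxymethyl group stands on C8 between N7 and S9.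

The saddle point and the minima on both sides were optimised at B3LYP-D3(BJ)/def2-SVP, and every other level named below is a single point on those structures. What does the climb to this saddle point come to, what reaction energy stands beside it, and how far do these numbers differ from level to level? For the numbers that open the comparison, here the level is B3LYP-D3(BJ)/def2-SVP in the gas phase, energies are told in electronic energy and a barrier is measured from the separated molecules, save where something else is named. The calculation arrives at a barrier of 2.9 kcal/mol at B3LYP-D3(BJ)/def2-SVP in the gas phase, in electronic energy, above the separated molecules. For the whole step, from the two starting molecules to the ring, it gives a reaction energy of -54.9 kcal/mol at B3LYP-D3(BJ)/def2-SVP in the gas phase, in electronic energy, between the separate, relaxed molecules of the two sides.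

A further single point on the same structures yields a barrier of 7.8 kcal/mol at M06-2X/def2-TZVP//B3LYP-D3(BJ)/def2-SVP in the gas phase, in electronic energy, above the separated molecules. With B3LYP-D3(BJ)/def2-SVP as the reference, M06-2X/def2-TZVP//B3LYP-D3(BJ)/def2-SVP gives a barrier, counted from the separated molecules, that is 4.9 kcal/mol higher, in electronic energy in the gas phase. The ring product stands at a reaction energy of -57.4 kcal/mol at M06-2X/def2-TZVP//B3LYP-D3(BJ)/def2-SVP in the gas phase, in electronic energy, between the separate, relaxed molecules of the two sides.

For the ring product, the remaining single point on those structures yields a reaction energy of -57.8 kcal/mol at ωB97X-D/6-311+G(d,p)//B3LYP-D3(BJ)/def2-SVP in the gas phase, in electronic energy, between the separate, relaxed molecules of the two sides. The saddle point comes out with a barrier of 8.9 kcal/mol at ωB97X-D/6-311+G(d,p)//B3LYP-D3(BJ)/def2-SVP in the gas phase, in electronic energy, above the separated molecules. With B3LYP-D3(BJ)/def2-SVP as the reference, ωB97X-D/6-311+G(d,p)//B3LYP-D3(BJ)/def2-SVP gives a barrier, counted from the separated molecules, that is 6.0 kcal/mol higher, in electronic energy in the gas phase.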